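What could the forecaster see, and what stayed hidden from it? The view was limited to the structures, the bonds that change, the level and the medium; every number of the calculation lay out of sight. The drawing comes first: `CC[C:9]([CH:4]=[CH2:6])=[CH2:1].Clc1ccccc1[CH:7]=[O:5]>>CC[C:9]1=[CH:4][CH2:6][O:5][C@H:7](c2ccccc2Cl)[CH2:1]1`. As drawn, from left to right, this step is a hetero-Diels-Alder reaction of a diene with a heterodienophile. Partner A is `[CH2:6]=[CH:4][C:9](=[CH2:1])CC`, which bears C1, C4, C6 and C9, and partner B is `[O:5]=[CH:7]c1ccccc1Cl`, which bears O5 and C7. The ethyl group stands on C9, and the chlorophenyl ring stands on C7. C1 has to bond to C7 and C6 to O5, which closes a six-membered ring. C9-C4 rises to a double bond. C1-C9, C4-C6 and C7-O5 each drop to a single bond.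

What has to be settled before any figure can be trusted? The first matter is how the two new bonds share the work. The forecaster reasoned that the ethyl group on C9 would push electron density toward C1. It expected C1 to be the more nucleophilic end of the diene and C7 to be the electrophilic end of the aldehyde. The forecaster concluded that C1-C7 should run ahead at the transition state. C6-O5 was expected to lag, since the oxygen lone pairs should attack late. The forecaster judged that one bond ahead of the other would still leave the transition state central overall. The forecaster thought that an uncatalysed addition of a simple aldehyde to a plain alkyl diene should be sluggish. It guessed a figure for the barrier in enthalpy from that.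

Now to the optimised structures, beginning with a yardstick. What does a finished bond measure here? The product structure has a C1-C7 distance of 1.53 Å at the product end of the path and a C6-O5 distance of 1.41 Å. And how long is the new carbon-carbon bond at the saddle point? The optimised structure has a C1-C7 distance of 2.11 Å at the transition state. The forecast of 2.05 Å for C1-C7 is 0.06 Å shorter than the calculated value and counts as a hit. The carbon-oxygen bond needs the same check. The same structure has a C6-O5 distance of 1.98 Å. The forecast of 2.45 Å for C6-O5 is 0.47 Å longer than the calculated value.

A distance alone leaves open how far each bond has come, and that calls for a second measure. Here by bond order is meant the Wiberg bond order in the IAO basis, by charge the IAO charge, at B3LYP-D3(BJ)/def2-SVP. The calculation assigns C1-C7 with a bond order of 0.44 at the transition state and C6-O5 with a bond order of 0.38. C1-C7 has made 45% of its change in bond order, and C6-O5 has made 39% of its change in bond order. The two forming bonds have made 42% of their change in bond order on average. Does the path break into separate parts? The path has a single stage, and along the path C1-C7 and C6-O5 change together. Where on that path does the saddle point stand? The blind forecast that the transition state would be central holds: this is a central transition state.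

Which pair of frontier orbitals is the one to watch? The gap from the HOMO of partner B to the LUMO of partner A at B3LYP-D3(BJ)/def2-SVP, 6.4 eV, is larger than the gap from the HOMO of partner A to the LUMO of partner B at B3LYP-D3(BJ)/def2-SVP, 4.3 eV. Does charge in fact travel between the partners? Partner A has given up 0.24 e of charge at the transition state, and partner B has taken up 0.24 e of charge at the transition state.

What remains is the cost, and a cost needs a stated convention: unless something else is named, an energy here is an enthalpy at PBE0-D3(BJ)/def2-SVP on geometries from B3LYP-D3(BJ)/def2-SVP in the gas phase and a barrier is counted from the separated molecules. The path computed for this step runs through the exo saddle point. Two things have to be weighed against each other, the price of bringing each partner into its saddle-point shape and the return once the partners interact. The electronic distortion energy of partner B at B3LYP-D3(BJ)/def2-SVP in the gas phase, 12.1 kcal/mol, is smaller than that of partner A, 27.5 kcal/mol. The 27.5 kcal/mol of electronic energy to distort partner A, the 12.1 kcal/mol of electronic energy to distort partner B and the electronic interaction energy of -22.1 kcal/mol between them add up to the barrier of 17.5 kcal/mol in electronic energy above the separated molecules at B3LYP-D3(BJ)/def2-SVP in the gas phase. The two ends of the step deserve a look as well, and between them stands a reaction energy that comes to -31.8 kcal/mol between the separate, relaxed molecules of the two sides, in enthalpy at PBE0-D3(BJ)/def2-SVP//B3LYP-D3(BJ)/def2-SVP in the gas phase. For the climb itself, the calculation gives a barrier that comes to 16.7 kcal/mol above the separated molecules, in enthalpy at PBE0-D3(BJ)/def2-SVP//B3LYP-D3(BJ)/def2-SVP in the gas phase. The blind forecast of 25.0 kcal/mol for the barrier in enthalpy above the separated molecules at PBE0-D3(BJ)/def2-SVP//B3LYP-D3(BJ)/def2-SVP in the gas phase lies 8.3 kcal/mol over the calculated value. For steps of this kind the more reliable ωB97M-V/def2-TZVP puts the reaction energy about 7 kcal/mol higher than PBE0-D3(BJ)/def2-SVP does, which would make it about -25 kcal/mol in enthalpy for this step. ωB97M-V/def2-TZVP also gives this step an electronic barrier of 23.5 kcal/mol.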